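`C/[CH:5]=[CH:1]/[CH:3]=[CH2:6].Fc1ccc(C[CH:8]=[O:7])cc1`

At the saddle point of this step, six reacting atoms make up the ring in which the bonds change: C5, C1, C3 and C6 of the diene, with C8 and O7 of the carbonyl group, in the reaction `C/[CH:5]=[CH:1]/[CH:3]=[CH2:6].Fc1ccc(C[CH:8]=[O:7])cc1>>C[C@@H:5]1[CH:1]=[CH:3][CH2:6][C@H:8](Cc2ccc(F)cc2)[O:7]1`.

The step drawn here, read from left to right, is a hetero-Diels-Alder reaction of a diene with a heterodienophile.

Which bonds does the drawing ask to change? Two bonds form, C6-C8 and C5-O7. C3-C1 rises to a double bond. C6-C3 and C1-C5 drop to single bonds, and C8-O7 drops to a single bond as well.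

What do the drawn structures carry into the product? In the product as drawn, O7 links C5 and C8 within a six-membered ring. C5 bears the methyl group of the diene, and C8 bears the fluorobenzyl group of the carbonyl partner.

Where does the geometry of this step come from? The saddle point and the minima on both sides were optimised at B3LYP-D3(BJ)/def2-SVP in the gas phase. Each other level here is a single point on those geometries.

An energy scale comes next. Unless the sentence names something else, read every energy as electronic energy at B3LYP-D3(BJ)/def2-SVP in the gas phase and every barrier as measured from the separated molecules.

What does a single point at M06-2X/6-31G(d) make of the barrier? With B3LYP-D3(BJ)/def2-SVP as the reference, M06-2X/6-31G(d)//B3LYP-D3(BJ)/def2-SVP gives a barrier, counted from the separated molecules, that is 2.8 kcal/mol higher, in electronic energy in the gas phase.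

And what does a single point at PBE0-D3(BJ)/def2-TZVP make of it? With B3LYP-D3(BJ)/def2-SVP as the reference, PBE0-D3(BJ)/def2-TZVP//B3LYP-D3(BJ)/def2-SVP gives a barrier, counted from the separated molecules, that is 2.1 kcal/mol higher, in electronic energy in the gas phase.

With both shifts settled, how high does the saddle point stand at each level? On the geometries optimised at B3LYP-D3(BJ)/def2-SVP, the saddle point's and those of the minima on both sides, the barrier in electronic energy above the separated molecules in the gas phase comes to 14.2 kcal/mol at B3LYP-D3(BJ)/def2-SVP, 17.0 kcal/mol at M06-2X/6-31G(d) and 16.3 kcal/mol at PBE0-D3(BJ)/def2-TZVP.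

One question is still open: where does the product lie relative to the two starting molecules? The geometry's own level assigns the step a -28.8 kcal/mol reaction energy at B3LYP-D3(BJ)/def2-SVP in the gas phase, in electronic energy, between the separate, relaxed molecules of the two sides. The first single point gives a -35.2 kcal/mol reaction energy at M06-2X/6-31G(d)//B3LYP-D3(BJ)/def2-SVP in the gas phase, in electronic energy, between the separate, relaxed molecules of the two sides. The second single point gives a -31.2 kcal/mol reaction energy at PBE0-D3(BJ)/def2-TZVP//B3LYP-D3(BJ)/def2-SVP in the gas phase, in electronic energy, between the separate, relaxed molecules of the two sides.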